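Bonds to make and break in `C[NH:8][C@H:5](N)[C@@H:3](C)[O:4]O>>C[NH:8][C@@H:3](C)[C@H:5](N)[O:4]O`: C3-N8 and C5-O4 form, C3-O4 and C5-N8 break. A class here gathers steps in which the same bonds change; in this step a carbon-nitrogen bond forms, a carbon-oxygen bond forms, a carbon-nitrogen bond breaks and a carbon-oxygen bond breaks; its fellow members are steps that start from one molecule, from two public data sets, recomputed here. Of a structure only the changing bonds, and which of them have an atom in common, decide on membership; 9 non-hydrogen atoms is the largest member's size.

Reactant, as drawn: an open chain, neutral, with no ring and no formal charge. It holds four heteroatoms, two nitrogens and two oxygens. The two reacting carbons, C3 and C5, are joined to each other, and each carries one hydrogen. C5 is the carbon with two nitrogens on it: a primary amino group and N8. N8 belongs to a methylamino group, so it bears a methyl group and one hydrogen. C3 carries a methyl group and O4. O4 is the inner oxygen of a hydroperoxy group; its neighbour is the outer oxygen, which ends in a hydrogen. C3 and C5 are both stereocentres as drawn. Note to self: C3, C5, O4 and N8 are the whole reacting set, and at the saddle point they form a ring of four atoms. In the product, C3 bears its methyl group and, through N8, the methylamino group, while C5 bears its amino group and, through O4, the hydroperoxy group.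

The two barriers told here count from the minimum at the reactant end of the path; in this class one molecule passes through the saddle point; all at B3LYP-D3(BJ)/def2-SVP in the gas phase, the geometries and harmonic frequencies too. The zero-point energy is the vibrational energy left at absolute zero; the saddle point's share less the starting point's is added to the electronic barrier. A correction of -2.7 kcal/mol leads from this step's barrier of 67.1 kcal/mol in electronic energy to 64.4 kcal/mol with zero-point energy. Over 104 counted steps of the class: a median correction of -4.0 kcal/mol, -4.6 kcal/mol to -2.8 kcal/mol for four in five; this step's correction lies over that range. With only the electronic barrier of a further step in hand: take off 4.0 kcal/mol, keep 1.2 kcal/mol as margin; at least four of five counted steps lay inside. What the median correction gives here, 63.1 kcal/mol, misses the computed 64.4 kcal/mol by 1.3 kcal/mol: outside the margin.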